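Can you take me through this step and tell me what margin to keep on the barrier of a further one like it?

Start with what sits around the reacting atoms in the drawing, `C[S@@:1](=[O:2])[C:6](C)(C)[CH2:5]C1CC1>>C[S:1][OH:2].C[C:6](C)=[CH:5]C1CC1`. The step drawn here, read from left to right, is a sulfoxide syn elimination. The reactant `C[S@@:1](=[O:2])[C:6](C)(C)[CH2:5]C1CC1` has its sulfur S1 bonded to a methyl group, to the doubly bonded oxygen O2 and to the carbon C6, and S1 is a stereocentre as drawn. C6 bears two methyl groups beside S1 and is bonded to C5. C5 is a methylene carbon: it carries H5, one further hydrogen and a cyclopropyl ring. This one molecule is all the step starts from, and no other reagent is drawn. The H5-C5 bond breaks and the H5-O2 bond forms, while C6-S1 breaks in the same step, and the single molecule parts into two. In `C[S:1][OH:2]`, S1 now bears two single bonds, to its methyl group and to O2, and O2 bears the former H5. In `C[C:6](C)=[CH:5]C1CC1`, the new double bond is C5-C6: C5 now bears one hydrogen and the cyclopropyl ring, and C6 bears the two methyl groups.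

Both barriers count from the reactant at its lowest located minimum, at B3LYP-D3(BJ)/def2-SVP, with geometries and harmonic frequencies of that level, as an ideal gas at 298.15 K and 1 atm; in this class one molecule passes through the saddle point. From electronic to Gibbs free energy a barrier adds three changes: zero-point energy, thermal enthalpy, and entropy times minus the temperature. The electronic barrier of this step, 22.1 kcal/mol, becomes 17.9 kcal/mol in free energy: the correction amounts to -4.2 kcal/mol. The entropy term alone comes to -0.3 kcal/mol: a single molecule keeps its translation and nearly all its rotation on the way to the saddle point. Counted over 127 of the class's steps, the correction has a median of -4.1 kcal/mol; the middle four fifths reach from -5.0 kcal/mol to -3.4 kcal/mol; the step told here lies inside that range. Once 4.1 kcal/mol was taken off, the electronic barrier came within the margin, 0.9 kcal/mol, of the barrier in free energy in at least four of five counted steps; estimate a further step likewise. Here: 22.1 kcal/mol less 4.1 kcal/mol leaves 18.0 kcal/mol, against 17.9 kcal/mol computed: 0.1 kcal/mol apart, inside the margin. On the same geometries the more reliable ωB97M-V/def2-TZVP gives this step an electronic barrier of 35.0 kcal/mol.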